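In the reactant `C/[C:8](=[N:2]\c1ccoc1)[O:1][c:3]1ccccc1`, C8 carries a methyl group, is double-bonded to N2 and is single-bonded to O1. O1 links C8 to C3, a carbon of an unsubstituted phenyl ring. N2 bears a furan ring, attached through a ring carbon that has no bond to the ring oxygen. Across the double bond between C8 and N2, the drawing places the methyl group and the furan ring on the same side, with O1 opposite the furan ring. The product is drawn as `C[C:8]([N:2](c1ccoc1)[c:3]1ccccc1)=[O:1]`. As drawn, from left to right, this step is a Chapman rearrangement.

The two structures are isomers, and the left-hand side of the reaction holds a single molecule. The reactant is an aryl imidate: C8 stands between an imine nitrogen and an oxygen that also bears the phenyl ring. Four atoms take part in the bond changes: O1, C3, N2 and C8. One new bond forms, C3-N2, and one bond breaks, C3-O1. The two remaining changes lie in the bonds that join C8 to its two heteroatoms: O1-C8 rises to a double bond, and C8-N2 drops to a single bond. The phenyl ring is attached through C3 on both sides of the reaction, to O1 in the reactant and to N2 in the product. The methyl group stays on C8 and the furan ring stays on N2, and the drawing alters neither ring. What is new in the product is a tertiary amide: N2 now bears three carbon substituents, namely the acetyl carbon C8, the phenyl carbon C3 and the furan ring carbon, while O1 is a carbonyl oxygen bonded to C8 alone.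

In this class one molecule passes through the saddle point; level, geometries and harmonic frequencies: B3LYP-D3(BJ)/def2-SVP; an ideal gas, 298.15 K, 1 atm; barriers count from the reactant at its lowest located minimum. A Gibbs free energy of activation adds to the electronic barrier the changes in zero-point energy, thermal enthalpy and, times minus the temperature, entropy. This reaction's barrier: 41.9 kcal/mol in electronic energy, 40.7 kcal/mol in free energy; the correction is -1.2 kcal/mol. Over 127 counted reactions of the class: a median of -1.0 kcal/mol, -1.7 kcal/mol to -0.5 kcal/mol for four in five; here it lies inside that range. Among these reactions a correction of -1.0 kcal/mol brought the electronic barrier to the one in free energy, within a margin of 0.7 kcal/mol, in at least four cases in five. Here: 41.9 kcal/mol less 1.0 kcal/mol leaves 40.9 kcal/mol, against 40.7 kcal/mol computed: 0.2 kcal/mol apart, inside the margin.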